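The forecaster could see the drawn structures, the bonds that change, the level and the medium, but it could see no number of the calculation, neither an energy nor a distance. Here is the step as we draw it on the board: `FC(F)(F)c1cccc([C:9]2=[CH:8][CH2:6][C:3](=[O:5])[CH2:4]2)c1>>[O+:5]#[C-:3].FC(F)(F)c1cccc([C:9]([CH:8]=[CH2:6])=[CH2:4])c1`. The reactant is a five-membered cyclic ketone, and its aryl ring carries the trifluoromethyl group. The aryl ring stands on C9, and the ring runs from C9 through C8, C6, C3 and C4 back to C9. C3 carries O5 as its carbonyl oxygen. On the right of the arrow C3 and O5 have left as carbon monoxide, so C6-C3 and C4-C3 both break. C6-C8 rises to a double bond, C9-C4 rises to a double bond, and C8-C9 drops to a single bond.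

The step drawn here, read from left to right, is a cheletropic loss of carbon monoxide from a cyclic ketone to a diene.

From these structures the forecaster reasoned that breaking two sigma bonds would be the essential cost of the step. It expected the new pi bonds of the diene and the triple bond of carbon monoxide to pay that cost back largely past the transition state. The forecaster concluded that the barrier would be dominated by that cost. The forecaster reasoned that stretching C4-C3 would leave radical or allylic character on C4, which it mistakenly thought would spread over C9 and into the aryl ring; C9 is the middle carbon of that allyl unit, so the character spreads to C8 instead. It reasoned, again mistakenly, that stretching C6-C3 would leave such character on C6 without direct aryl support; in fact a radical on C6 is conjugated with the aryl ring through C8 and C9. The forecaster expected C4-C3 to be noticeably longer than C6-C3 at the transition state. Both breaking bonds should be stretched beyond a normal single bond and should remain unsevered. The forecaster pictured that transition state midway along the path.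

Now to the calculation: energies are given in free energy (low modes after Grimme, 1 M) at B3LYP-D3(BJ)/def2-TZVP//B3LYP-D3(BJ)/def2-SVP in the gas phase, unless something else is named, and a barrier is counted from the reactant at its lowest located minimum. The climb to the saddle point comes out as a barrier of 47.9 kcal/mol in free energy (low modes after Grimme, 1 M) above the reactant at its lowest located minimum at B3LYP-D3(BJ)/def2-TZVP//B3LYP-D3(BJ)/def2-SVP in the gas phase. The blind forecast of 47.0 kcal/mol for the barrier in free energy (low modes after Grimme, 1 M) above the reactant at its lowest located minimum at B3LYP-D3(BJ)/def2-TZVP//B3LYP-D3(BJ)/def2-SVP in the gas phase was 0.9 kcal/mol too low, which counts as a hit. The step as a whole carries an 11.8 kcal/mol reaction energy in free energy (low modes after Grimme, 1 M) between the separate, relaxed molecules of the two sides at B3LYP-D3(BJ)/def2-TZVP//B3LYP-D3(BJ)/def2-SVP in the gas phase.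

Let us take the two breaking bonds one at a time. The ketone has a C6-C3 distance of 1.53 Å at the reactant end of the path, and the saddle point has a C6-C3 distance of 2.18 Å at the transition state. The forecast of 2.05 Å for C6-C3 was 0.13 Å too short, which counts as a hit. On the other side of the carbonyl carbon, the ketone has a C4-C3 distance of 1.53 Å at the reactant end of the path, and the saddle point has a C4-C3 distance of 2.07 Å at the transition state. The forecast of 2.28 Å for C4-C3 was 0.21 Å too long. Side by side, C6-C3 at the transition state, 2.18 Å, is longer than C4-C3, 2.07 Å. The forecast that C4-C3 would be the longer bond does not hold.

To follow the bonds themselves we need a scale: the charges are IAO charges and the bond orders are of Wiberg's kind, in the IAO basis, at B3LYP-D3(BJ)/def2-SVP. For the two breaking bonds we find C6-C3 with a bond order of 0.38 at the transition state and C4-C3 with a bond order of 0.44. Along the carbon chain of the diene we find C6-C8 with a bond order of 1.46, C9-C4 with a bond order of 1.36 and C8-C9 with a bond order of 1.37. The departing carbonyl shows C3-O5 with a bond order of 2.26. On its carbon we compare C3 with a charge of 0.40 e at the reactant end of the path and C3 with a charge of 0.21 e at the transition state.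

How far have the breaking bonds come? C6-C3 has covered 61% of the way to its product bond order, and C4-C3 has covered 55% of the way to its product bond order. On average the two breaking bonds stand at 58% of their change in bond order. The path runs in one stage. As for where the saddle point sits along that path, the blind forecast that the transition state would be central holds: the saddle point is central.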